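Look at what sits around the reacting atoms in `CC(C)(C)c1ccccc1OCC(=O)N(C[CH:7]=[CH2:5])c1c(CO)cc(O)c[c:2]1>>CC(C)(C)c1ccccc1OCC(=O)N1C[CH:7][CH2:5][c:2]2cc(O)cc(CO)c21`. You see C2 as a ring carbon of the arene with the radical on it, and its neighbour in the ring carries the amide nitrogen. On that nitrogen hangs the allyl group: C5 is the terminal methylene, C7 is the inner alkene carbon, and C7 is joined to the methylene on nitrogen. The drawing shows an attack of an aryl radical on an allyl group that closes a six-membered ring. Which bonds change? C5-C2 forms, and C5-C7 turns into a single bond, which leaves the radical on C7.

What would you forecast from that alone? The forecaster reasoned that aryl radicals were very reactive and poorly stabilised. Trading a pi bond for a strong carbon-carbon sigma bond should release much energy, so the transition state should be early with a long forming bond. The short tether should add some cost, since the radical would have to reach the far end of the alkene. The forecaster thought that the ortho hydroxymethyl and acyl groups would twist the amide and help the alkene reach C2. It reasoned that freezing the allyl rotors would add a free-energy cost on top of the electronic barrier.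

Now the transition state. How far apart are the two carbons that bond? The optimised saddle point has C5-C2 measuring 2.30 Å in the transition structure, and the product has a C5-C2 length of 1.51 Å at the path's product end. The blind forecast of 2.31 Å for C5-C2 at the saddle point came out 0.01 Å too long. For the alkene bond, you can set three pictures side by side: the reactant with C5-C7 of length 1.32 Å at the reactant end, the transition state with C5-C7 measuring 1.35 Å at the saddle point and the product with C5-C7 of length 1.49 Å at the path's end.

How high is the barrier? The origin of the energies and structures is a neural network potential, OrbMol v2. Counting starts at the starting minimum, with gas-phase free energy (low modes treated after Grimme, 1 atm and 298 K). For this closure the calculation arrives at a barrier that comes to 7.9 kcal/mol. The blind guess of 8.5 kcal/mol for the barrier turned out 0.6 kcal/mol too high. And where does the step finish? The answer is a reaction energy of -38.3 kcal/mol from the first minimum to the last. A single starting conformer stands behind the barrier. The potential approximates ωB97M-V in def2-TZVPD.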